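`C=[CH:9][CH:2](C(C)(C)[C:5](C)=[O:4])[OH:7]`

You start from four bonds, C5-C9, O4-H7, C2-C9 and O7-H7, the ones to be made and broken in `C=[CH:9][CH:2](C(C)(C)[C:5](C)=[O:4])[OH:7]>>C=[CH:9][C:5](C)(C(C)(C)[CH:2]=[O:7])[OH:4]`. The steps of one class all share one pattern of changing bonds between the same elements; in this step a carbon-carbon bond forms, a hydrogen-oxygen bond forms, a carbon-carbon bond breaks, a hydrogen-oxygen bond breaks, a carbon-oxygen single bond becomes a double bond and a carbon-oxygen double bond becomes a single bond; the members are steps that start from one molecule, taken from two public data sets and computed anew. The class takes in which changing bonds share an atom and leaves out all else in a structure; in size the members go up to 10 non-hydrogen atoms.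

What is the reactant? It is a hydroxy ketone. C2 carries a hydrogen, the hydroxyl oxygen O7 with its hydrogen H7, and a vinyl group attached through C9, whose other carbon is a methylene end. C5 is the ketone carbon, and it carries the carbonyl oxygen O4 and a methyl group. Between C2 and C5 stands one carbon that bears two methyl groups.

What has to happen at C9? C2-C9 breaks and C5-C9 forms: the vinyl group leaves C2 for C5. And what about H7? O7-H7 breaks and O4-H7 forms: H7 leaves O7 for O4. That leaves you the two carbon-oxygen bonds. C2-O7 rises to a double bond, and C5-O4 drops to a single bond. At the saddle point the reacting atoms form a ring of six atoms: C2, C9, C5, O4, H7 and O7.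

What do you have at the end? The product is a hydroxy aldehyde. C2 is now the aldehyde carbon, bearing its hydrogen and O7, and C5 is a tertiary alcohol carbon, bearing the methyl group, the vinyl group and the hydroxyl group O4-H7.

On geometries from B3LYP-D3(BJ)/def2-SVP throughout: electronic energies in the gas phase, with barriers from the minimum at the reactant end of the path. From B3LYP-D3(BJ)/def2-SVP to ωB97M-V/def2-TZVP this step's barrier goes from 58.5 kcal/mol to 62.0 kcal/mol: by +3.5 kcal/mol. The class's own record, 178 steps computed alike: a median move of +4.3 kcal/mol, eight of ten from +1.9 kcal/mol to +7.0 kcal/mol: this step lies inside that span. What carries over to a next step computed alike is the barrier at B3LYP-D3(BJ)/def2-SVP plus the class's median, with an allowance of 2.7 kcal/mol, as an estimate of the barrier at ωB97M-V/def2-TZVP: eight of ten or more of the counted steps lay inside. This step's own barriers, 58.5 kcal/mol at B3LYP-D3(BJ)/def2-SVP and 62.0 kcal/mol at ωB97M-V/def2-TZVP, differ by 3.5 kcal/mol; with the median added the sum reads 62.8 kcal/mol and misses by 0.8 kcal/mol: within the allowance. This step is itself among the 178 steps counted.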